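Question: for the addition of `[CH:9]#[C:7]C(F)(F)F` to `COc1ccc(/[CH:3]=[N+:1](/C)[O-:4])cc1` giving `COc1ccc([C@@H]2C=C(C(F)(F)F)ON2C)cc1`, what does the phrase "the barrier" stand for, and how does its value depend on how it is quoted?

Two new bonds are made: C3-C9 forms and O4-C7 forms. In the drawn structures C3-N1 drops to a single bond and C9-C7 drops to a double bond. C3, N1 and O4 come from one molecule, C7 and C9 from the other, so the reacting atoms close a ring of five at the transition state. C7 carries the trifluoromethyl group and C3 the methoxyphenyl group. How high does this one saddle point lie, and which of the possible figures is meant?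

A convention comes before any value: what follows is electronic energy at ωB97M-V/def2-TZVP on geometries from B3LYP-D3(BJ)/def2-SVP in the gas phase wherever nothing else is named, with each barrier counted from the separated molecules. Under it the climb comes out as a 10.7 kcal/mol barrier in electronic energy above the separated molecules at ωB97M-V/def2-TZVP//B3LYP-D3(BJ)/def2-SVP in the gas phase.

Now the kind of energy. With the vibrational ground level counted in, the calculation gives an 11.4 kcal/mol barrier in electronic energy with zero-point energy above the separated molecules at ωB97M-V/def2-TZVP//B3LYP-D3(BJ)/def2-SVP in the gas phase. The enthalpy of activation is the difference in heat content between the transition state and the starting molecules, thermal terms included. For this step it amounts to an 11.1 kcal/mol barrier in enthalpy above the separated molecules at ωB97M-V/def2-TZVP//B3LYP-D3(BJ)/def2-SVP in the gas phase. As for the size of that move, going from electronic energy to enthalpy at B3LYP-D3(BJ)/def2-SVP in the gas phase moves the barrier, counted from the separated molecules, by 0.4 kcal/mol, which counts as about the same. The next kind is the free energy, where the same saddle point shows a 23.5 kcal/mol barrier in free energy (harmonic, 1 atm) above the separated molecules at ωB97M-V/def2-TZVP//B3LYP-D3(BJ)/def2-SVP in the gas phase. On the correction itself, going from electronic energy to free energy (harmonic, 1 atm) at B3LYP-D3(BJ)/def2-SVP in the gas phase raises the barrier, counted from the separated molecules, by 12.9 kcal/mol. What does another handling of the soft vibrations do? It leads to a 24.7 kcal/mol barrier in free energy (low modes after Grimme, 1 atm) above the separated molecules at ωB97M-V/def2-TZVP//B3LYP-D3(BJ)/def2-SVP in the gas phase. What does the choice of standard state do? The harmonic value is then a 21.6 kcal/mol barrier in free energy (harmonic, 1 M) above the separated molecules at ωB97M-V/def2-TZVP//B3LYP-D3(BJ)/def2-SVP in the gas phase, and with both changes applied one finds a 22.8 kcal/mol barrier in free energy (low modes after Grimme, 1 M) above the separated molecules at ωB97M-V/def2-TZVP//B3LYP-D3(BJ)/def2-SVP in the gas phase.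

Now the level of theory, with the structures kept as they are: on the geometries optimised at B3LYP-D3(BJ)/def2-SVP, the saddle point's and those of the minima on both sides, the barrier in electronic energy above the separated molecules in the gas phase comes to 6.6 kcal/mol at B3LYP-D3(BJ)/def2-SVP, 12.3 kcal/mol at M06-2X/def2-TZVP, 5.0 kcal/mol at PBE0-D3(BJ)/def2-SVP, 8.4 kcal/mol at ωB97X-D/def2-SVP and 10.7 kcal/mol at ωB97M-V/def2-TZVP. Each method can be referred to the one that supplied the geometries. Set against B3LYP-D3(BJ)/def2-SVP, PBE0-D3(BJ)/def2-SVP//B3LYP-D3(BJ)/def2-SVP lowers the barrier, counted from the separated molecules, by 1.6 kcal/mol, both in electronic energy in the gas phase. Set against B3LYP-D3(BJ)/def2-SVP, ωB97X-D/def2-SVP//B3LYP-D3(BJ)/def2-SVP raises the barrier, counted from the separated molecules, by 1.8 kcal/mol, both in electronic energy in the gas phase. Set against B3LYP-D3(BJ)/def2-SVP, M06-2X/def2-TZVP//B3LYP-D3(BJ)/def2-SVP raises the barrier, counted from the separated molecules, by 5.7 kcal/mol, both in electronic energy in the gas phase.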